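Notes to self, one shift along a short chain, and the groups on and next to the reacting atoms come up straight from the drawing: `[H]/N=[CH:3]\[C:8](=C)/[C:7](N)=[N:1]/N>>[H]/N=[CH:3]\[N:1](N)[C:7](N)=[C:8]=C`.

A class means here the same pattern of bonds that form, break or change their order, between the same elements; its members are steps of two public data sets, computed anew.

The reactant is an open chain, and the four reacting atoms stand in a row: C3, C8, C7, N1. C3 is the carbon of an imine group. It carries one hydrogen and a double bond to a nitrogen with its own hydrogen, and its single bond to C8 ties it to the chain. C8 is a branch point with three neighbours: C3, C7 and a methylene end held by a double bond. C7 carries an amino group, sits on C8 through a single bond, and has a double bond to N1. N1 carries a second amino group, attached through a nitrogen-nitrogen single bond.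

Four bonds change. C3-N1 forms and C8-C3 breaks, one bond each way. The other two keep their atoms and change order: C7-C8 rises to a double bond, and C7-N1 drops to a single bond. The imine carbon C3 leaves C8 and ends up on N1, taking its hydrogen and its imine double bond along. At the saddle point the reacting atoms form a ring of four atoms.

New in the product: N1 bears three single bonds, to C3, C7 and its amino group. C8 has two double bonds, one to C7 and one to the methylene end, which makes an allene, with the amino group on C7 at its far end.

Electronic energies in the gas phase, barriers from the minimum at the reactant end of the path; both levels on geometries from B3LYP-D3(BJ)/def2-SVP.

This step's barrier reads 58.4 kcal/mol at B3LYP/def2-SVP and 58.7 kcal/mol at B3LYP-D3(BJ)/def2-SVP, a move by +0.3 kcal/mol.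

The class's own record, 282 steps computed alike: a median move of -0.1 kcal/mol, eight of ten from -0.8 kcal/mol to +0.5 kcal/mol: this step lies inside that span.

The class's median move, -0.1 kcal/mol, is small: what counts on a next step of this class computed alike is the allowance: the barrier at B3LYP/def2-SVP with the median added came within 0.7 kcal/mol of the barrier at B3LYP-D3(BJ)/def2-SVP in eight of ten or more of these steps.

For this step the sum is 58.3 kcal/mol and the barrier at B3LYP-D3(BJ)/def2-SVP 58.7 kcal/mol: 0.4 kcal/mol apart, within the allowance; without the median added the miss is 0.3 kcal/mol; this step is itself among the 282 steps counted.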